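The forecaster thought at once of a formyl hydrogen that would have to hop to a ring carbon two atoms away. The forecaster reasoned that the hydrogen would have to bridge two carbons kept at a wide angle by the carbon between them. It reasoned that a four-membered arrangement of this kind should be electronically unfavourable, and that the climb should be costly for that reason. The forecaster argued that the product would add to the cost, since a ketene would replace the aldehyde and the ring would give up its cyclic delocalisation. From that the forecaster inferred a step that should take in a great deal of energy. The forecaster concluded that the transition state should be late, with the hydrogen expected to sit closer to the ring carbon than to the formyl carbon. Both distances were expected to be stretched beyond a normal bond from carbon to hydrogen, and the breaking one was expected to be somewhat the longer of the two.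

Now the structures themselves. The reactant is `O=[CH:3][c:2]1[nH][cH:6][n:9][cH:5]1`, an imidazole ring with a formyl group on C2. The product is `O=[C:3]=[C:2]1N[CH:6]=[N:9][CH2:5]1`. H3 is bonded to C3 in the reactant and to C5 in the product. C3-H3 breaks and C5-H3 forms. C3 and C5 are both bonded to C2, so the reacting atoms H3, C3, C2 and C5 close a ring of four at the saddle point. As drawn, C3-C2 rises to a double bond, which gives the cumulated unit with the oxygen. In the product C5 carries two hydrogens and sits between C2 and N9 with single bonds to each.

Bond orders (Wiberg, IAO basis) and IAO charges are ours, at B3LYP-D3(BJ)/def2-SVP on the geometries of the data set of Grambow, Pattanaik and Green, as is any energy named at that level. The saddle point and the energies at B97-D3/def2-mSVP are that set's own: electronic energies in the gas phase, each side as the set optimised it. The set checked that the motion of the imaginary mode fits the bonds that change, and it reports no path followed down from the saddle point.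

What does the hydrogen look like in the three pictures? The calculation gives C3-H3 measuring 1.11 Å in the reactant, an ordinary aldehyde value to a bench chemist's eye. On the other side it gives C5-H3 measuring 1.10 Å in the product. In between stands the saddle point, where C3-H3 at the transition state, 1.68 Å, is longer than C5-H3, 1.49 Å. The bond orders put the same picture in another currency: the calculation finds a C5-H3 bond order of 0.49 at the transition state and a C3-H3 bond order of 0.33. On how these count as shares of the whole change: C5-H3 has made 52% of its change in bond order, and C3-H3 has made 64% of its change in bond order. For the pair, on average the two forming and breaking bonds stand at 58% of their change in bond order. The calculation also gives a synchronicity of 0.90 at the transition state.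

The skeleton around the hydrogen responds too. For the bond that becomes part of the ketene the calculation gives a C3-C2 bond order of 1.46 at the transition state, and for the ring bond next to it a C2-C5 bond order of 1.14. On the nitrogen side of C5 it gives a C5-N9 bond order of 1.16 and an N9-C6 bond order of 1.62.

Is the migrating hydrogen charged? The calculation gives H3 with a charge of 0.10 e in the reactant and H3 with a charge of -0.01 e at the transition state.

Then the energies. The calculation gives a barrier above the reactant that comes to 94.3 kcal/mol. For the change from reactant to product it gives a 35.4 kcal/mol reaction energy. For the way back it gives a reverse barrier above the product that comes to 58.9 kcal/mol.

That leaves the four items, one by one. On the height of the climb: the blind forecast of 82.0 kcal/mol for the barrier was 12.3 kcal/mol too low. On the new bond to the ring carbon: the blind forecast of 1.38 Å for C5-H3 at the transition state was 0.11 Å too short, which counts as a hit. On the bond to the formyl carbon: the forecast of 1.42 Å for C3-H3 was 0.26 Å too short. On the character of the saddle point: the blind forecast that the transition state would be late does not hold: this is a central transition state.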